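The bonds that have to change are read from `C[C:5](C)=[NH:9].[H]/[N:8]=[CH:2]\N>>C[C:5]1(C)[NH:9][CH:2](N)[NH:8]1`. C5-N8 forms and N9-C2 forms, while C5-N9 drops to a single bond and C2-N8 drops to a single bond. C5 carries two methyl groups, C2 carries an amino group, and the drawn product is a ring of four atoms: C5, N9, C2 and N8. At the saddle point the reacting atoms form a ring of four atoms. That saddle point and the minima on both sides were optimised at B3LYP-D3(BJ)/def2-SVP; every other level here is a single point on those geometries.

How high does this saddle point lie above the two separated molecules? How far does that number differ from one level to another? Which way does each difference go?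

What follows is electronic energy at B3LYP-D3(BJ)/def2-SVP in the gas phase wherever nothing else is named, with each barrier counted from the separated molecules. The step carries a 42.7 kcal/mol barrier in electronic energy above the separated molecules at B3LYP-D3(BJ)/def2-SVP in the gas phase. Two other levels remain, taken in the order of their names: one with the basis set of the geometry's level, then one with another functional and another basis set. The former yields a 48.0 kcal/mol barrier in electronic energy above the separated molecules at B3LYP/def2-SVP//B3LYP-D3(BJ)/def2-SVP in the gas phase. The latter yields a 44.7 kcal/mol barrier in electronic energy above the separated molecules at ωB97M-V/def2-TZVP//B3LYP-D3(BJ)/def2-SVP in the gas phase.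

Now the shifts against the geometry's own level, in the same order. Going from B3LYP-D3(BJ)/def2-SVP to B3LYP/def2-SVP//B3LYP-D3(BJ)/def2-SVP, in electronic energy in the gas phase, raises the barrier, counted from the separated molecules, by 5.2 kcal/mol. For the remaining level, going from B3LYP-D3(BJ)/def2-SVP to ωB97M-V/def2-TZVP//B3LYP-D3(BJ)/def2-SVP, in electronic energy in the gas phase, raises the barrier, counted from the separated molecules, by 1.9 kcal/mol.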